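Which bonds change in this step? Here it is: `[Rh+2:5]<-1<-2<-3<-4([O:2]C(=[O:1])C(C)(C)C)(<-[cH]5[cH-]1[cH]2[cH]4[cH]53)<-[n:3]1cc(cc(c1-c1[cH:4]c(OC2CCCC2)c(OC)cc1)Cl)C(=O)N>>[Rh+2:5]<-1<-2<-3<-4<-5(<-[O:2]=C([OH:1])C(C)(C)C)([c:4]6c(c(ccc6-c6c(Cl)cc(C(N)=O)c[n:3]56)OC)OC5CCCC5)<-[cH]5[cH-]1[cH]2[cH]4[cH]35` In the drawing Rh5-C4 and H4-O1 form while C4-H4 breaks. What happens here is a metalation of an aromatic carbon by rhodium, with the proton passed to a bound carboxylate. First, the notation: an arrow shows a ligand atom that lends electrons to the metal, and neighbouring carbons with arrows are held side-on as one unit. Behind both energies and geometries stands a neural network potential, OrbMol v2.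

What sits on the metal? The ligands on Rh5 at the start include cyclopentadienyl and pivalate. The ring of five carbons holds Rh5 through all of its carbons. The pivalate reaches Rh5 through O2 alone, and its other oxygen, O1, has only its bond to the carboxyl carbon. The third ligand is a pyridine that reaches Rh5 through N3 and carries a chlorine and a primary amide on its ring. The ring carbon beside N3 bears an aryl ring, and C4 belongs to that aryl ring, next to the carbon with the cyclopentyloxy group. A methoxy group stands beside that cyclopentyloxy group. In the end drawing, Rh5, N3 and C4 belong to one new ring, with two carbons between N3 and C4, and pivalic acid stays on Rh5 through O2.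

What does the drawing leave open? Does C4 feel the metal before the step begins? At the start C4 touches Rh5, though no bond is drawn. Is the complex charged, and does anything balance that charge? The whole is a singly charged cation, computed without a counterion. Does the barrier pay for freeing O1 from the metal? Opening the carboxylate chelate comes before this step and is not in the barrier. And where does this complex come from? This is a single step of the cycle, from a complex treated as formed.

Now the shape at the three points. At the saddle point Rh5-C4 stands at 2.16 Å; it is 2.39 Å at the start and 2.02 Å at the end. C4-H4 is 1.10 Å at the start and 1.29 Å at the saddle point, and H4-O1 is 1.37 Å at the saddle and 0.99 Å at the end. Rh5-O2 is 2.03 Å at the start, 2.07 Å at the saddle point and 2.14 Å at the end. The angle C4-H4-O1 is 167° at the saddle, and the angle O2-Rh5-C4 measures 100° in the transition structure. The angle N3-Rh5-C4 runs from 76° in the transition state to 78° at the end.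

What about the energies? OrbMol v2 approximates ωB97M-V/def2-TZVPD; a small network taught at that level on like steps corrected its electronic energies. The electronic energies hold no zero-point energy, and a hydrogen moves in this step. The measure is gas-phase electronic energy, from the first minimum. The step has a barrier that comes to 3.6 kcal/mol. The path started from one initial conformer. The step ends 12.6 kcal/mol below its start, which leaves 16.2 kcal/mol for the reverse step.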